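A: Faced with `n1onc(c1[C@@]([O-:1])(OCC(F)(F)F)[NH2+:3]CCC)NCn1ccnn1.[nH:7]1cccc[c:5]1=[O:4]>>n1c(c(NCn2nncc2)no1)[C@](OCC(F)(F)F)([OH:1])[NH:3]CCC.c1cc[c:5]([n:7]c1)[OH:4]`, the forecaster reasoned that nothing would screen the adjacent positive and negative centres of the substrate. It thought that neutralising them should be strongly downhill.

B: What is drawn there, exactly?

A: The drawing shows a proton relay via 2-pyridone which converts a zwitterionic tetrahedral adduct into the neutral form.

B: Read the atoms for me.

A: In the substrate N3 and O1 sit on one carbon, which also bears the trifluoroethoxy group and the furazan ring. N3 carries the positive formal charge and O1 the negative one. In the pyridone H7 sits on N7, and O4 is bonded to C5. O1-H7 and H3-O4 form, while N3-H3 and N7-H7 break.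

B: How did the forecaster divide the work between the two protons?

A: The forecaster judged O1 the strongest base nearby. It thought the proton on N3 quite acidic. The forecaster reasoned that O4 would be a weak base in the neutral pyridone. It expected H3 to move decisively only once the ring had begun to take on pyridonate character through loss of H7. The forecaster pictured N7-H7 well stretched, with H3 on N3 and H3-O4 closed in.

B: And the height of the barrier?

A: It reasoned that the two partners should be in close contact in the reactant, so that the heavy atoms should need little reorganisation. It expected zero-point loss of the stretching modes to bring the barrier down. It also expected the free energy correction for a tight cyclic transition state to be small.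

B: Now the calculation.

A: The energies and geometries were taken from OrbMol v2, a neural network potential. The zero is the starting minimum, in gas-phase free energy (low modes treated after Grimme, at 298 K and 1 atm), unless noted; at the start of the path the molecules lie together as one complex. A single initial conformer stands behind the barrier.

B: How high does the barrier lie?

A: For this step the calculation returns a barrier of 1.4 kcal/mol. The blind forecast of 3.0 kcal/mol for the barrier lies 1.6 kcal/mol over the calculated value.

B: And the balance of the step?

A: The step comes with a reaction energy that comes to -2.7 kcal/mol from start to end of the path, the products lying together as one complex. At this level, and from complex to complex, the step is less downhill than the forecaster expected.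

B: Turn to the bonds that break. What does the reactant have?

A: The reactant has N3-H3 at 1.05 Å at the reactant end of the path and N7-H7 measuring 1.05 Å at the path's reactant end.

B: And the product, for the bonds that form?

A: The product has O1-H7 at 0.99 Å at the path's end and H3-O4 measuring 1.00 Å at the product end.

B: What else describes these bonds at the transition state?

A: Bond orders are Wiberg values, from GFN2-xTB. The saddle point has a bond order of 0.62 for N3-H3 at the transition state and a bond order of 0.37 for N7-H7. Beside them stand a bond order of 0.50 for O1-H7 and a bond order of 0.26 for H3-O4. The carbon-oxygen bond of the pyridone appears there with a bond order of 1.35 for O4-C5.

B: Give me the distances at that saddle point, beginning on the nitrogen atoms.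

A: The structure shows N3-H3 of length 1.14 Å at the transition state. On the ring nitrogen it shows N7-H7 of length 1.35 Å at the saddle. The forecast of 1.30 Å for N7-H7 is 0.05 Å shorter than the calculated value.

B: And on the oxygen atoms?

A: O1-H7 at the saddle point, 1.15 Å, is shorter than H3-O4, 1.40 Å. The blind guess of 1.40 Å for H3-O4 at the transition state is exactly the calculated value. The potential approximates ωB97M-V/def2-TZVPD. A fit to DFT on similar steps lowered the energy of the saddle point by three tenths of a kcal/mol.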